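Which bonds have to be made and broken between the labelled atoms in `COC(=O)[N-:9][N+:4](C)=[CH2:5].CO[C:3](C)=[CH2:1]>>COC(=O)[N:9]1[N:4](C)[CH2:5][C@:3](C)(OC)[CH2:1]1`, and what sits at each of those atoms? The step drawn here, read from left to right, is a 1,3-dipolar cycloaddition of an azomethine imine to an alkene. Two bonds form, C5-C3 and N9-C1, and the drawn structures show none that breaks. The double bonds C5-N4 and C3-C1 each drop to a single bond. In the azomethine imine `[CH2:5]=[N+:4](C)[N-:9]C(=O)OC`, N4 carries the positive formal charge, a methyl group and the double bond to the methylene carbon C5. N9, joined to N4 by a single bond, carries the negative formal charge and a methoxycarbonyl group. In the alkene `[CH2:1]=[C:3](C)OC`, C3 bears a methoxy group and a methyl group, and C1 is a methylene end. The product `COC(=O)[N:9]1[CH2:1][C@@:3](C)(OC)[CH2:5][N:4]1C` carries no formal charge, and its ring has five atoms: N9, N4, C5, C3 and C1. In that ring, C3 is bonded to C1, C5, the methyl carbon and the methoxy oxygen, and it is drawn with a defined configuration. Nothing was optimised in a solvent model: the gas-phase geometries are kept, and the energy in such a model is computed on them as they are; barriers are told in electronic energy, at B3LYP-D3(BJ)/def2-SVP; barriers are heights above the separated molecules. In the gas phase this step's barrier is 9.2 kcal/mol; in a conductor-like polarizable continuum model of toluene it is 11.3 kcal/mol: a change of +2.1 kcal/mol. Taking the 222 counted steps of the class together, the barrier shifts by a median of +1.6 kcal/mol, in eight of ten steps by +0.8 kcal/mol to +2.6 kcal/mol; this step belongs to those counted and lies within that span. With a further step of the class in view, the estimate of the barrier in the conductor-like model of toluene is the value in the gas phase plus 1.6 kcal/mol, plus or minus 1.0 kcal/mol, the farthest that the span runs from its median; what the margin covers is the shift's spread among the counted steps, not a model's error; at 1.0 kcal/mol the margin is over half of the median's 1.6 kcal/mol: the rule says which way the barrier shifts rather than how far. This step's barrier by the rule is 9.2 kcal/mol plus 1.6 kcal/mol, which is 10.8 kcal/mol, and the calculation in the conductor-like model of toluene has 11.3 kcal/mol, a distance of 0.5 kcal/mol, inside the margin; with nothing added the gap would be 2.1 kcal/mol.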